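The question is how high the barrier of `C/[N:5]=[N+:3](\C)[N-:1]C.CC[C:6]#[CH:2]>>CC[C:6]1=[CH:2][N:5](C)[N:3](C)[N:1]1C` lies and how its bonds change along the path.

Two bonds have to be made, N5-C2 and N1-C6, and none has to be broken. N5 and N1 are the two ends of the three-nitrogen chain, and N3 stands in its middle. N3 carries the positive formal charge, N1 the negative one, and N5 is joined to N3 by a double bond. Each of the three nitrogens bears a methyl group. C2 is the alkyne carbon that bears hydrogen, and C6 is the one that bears the ethyl group. So N5 ends up on the hydrogen-bearing carbon and N1 on the carbon with the ethyl group. N5-N3 drops to a single bond. C2-C6 is a triple bond in the alkyne and a double bond in the ring drawn on the right. That ring holds five atoms: N1, N3, N5, C2 and C6. As drawn, from left to right, this step is a 1,3-dipolar cycloaddition of an azimine to an alkyne.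

The open matters are the position and height of the transition state, and the order in which the two new bonds change. In what follows, energies are given in electronic energy at B3LYP-D3(BJ)/def2-SVP in the gas phase, unless something else is named, and a barrier is counted from the complex of the two partners. Throughout, the charges are IAO charges and the bond orders are of Wiberg's kind, in the IAO basis.

The atoms to watch are N5 and C2 on one side and N1 and C6 on the other. At 24% of the stretch of the path in which the bonds change the electronic energy at B3LYP-D3(BJ)/def2-SVP in the gas phase is 14.9 kcal/mol above the complex of the two partners, with N5-C2 at 2.34 Å (bond order 0.15), N1-C6 at 2.45 Å (0.13).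

Where does the transition state lie? The transition state comes at 43% of the stretch of the path in which the bonds change. Judged by how far the bond changes have come, the transition state is early.

How high does it stand? The calculation gives a barrier in electronic energy above the complex of the two partners at B3LYP-D3(BJ)/def2-SVP in the gas phase that comes to 17.8 kcal/mol, and beside it a barrier in electronic energy above the complex of the two partners at ωB97M-V/def2-TZVP//B3LYP-D3(BJ)/def2-SVP in the gas phase that comes to 20.5 kcal/mol.

Do N5-C2 and N1-C6 change together or one after the other? N5-C2 is half changed at 55% of the stretch of the path in which the bonds change, and N1-C6 is half changed at 61% of that stretch.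

How many stages does the path have? The path runs in one stage.

Now the atoms N5, C2, N1 and C6 once more. At 100% of the stretch of the path in which the bonds change the electronic energy at B3LYP-D3(BJ)/def2-SVP in the gas phase is 30.3 kcal/mol below the complex of the two partners, with N5-C2 at 1.46 Å (bond order 1.04), N1-C6 at 1.57 Å (0.96). At 100% of that stretch the path is not yet at its end: the energy there lies 14.5 kcal/mol above the minimum at the product end of the path. The calculation finds a -44.8 kcal/mol reaction energy in electronic energy between the minima at the two ends of the path at B3LYP-D3(BJ)/def2-SVP in the gas phase.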